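The bonds to be made and the bonds to be reduced in order, each by its atom labels, can all be read from this scheme: `COC(=O)[CH:1]=[N+:5]=[N-:8].C[N:3]=[CH2:6]>>COC(=O)[C@@H:1]1[N:5]=[N:8][N:3](C)[CH2:6]1`. The step drawn here, read from left to right, is a 1,3-dipolar cycloaddition of a diazo compound to an imine.

The diazo compound is `COC(=O)[CH:1]=[N+:5]=[N-:8]`. Its chain of three reacting atoms runs from C1 through N5 to N8. C1 carries one hydrogen and a methyl ester group, attached through the ester's carbonyl carbon, and has a double bond to N5. As drawn, N5 bears a positive formal charge and the end atom N8 a negative one, and a double bond joins these two nitrogens.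

The imine is `[CH2:6]=[N:3]C`. Its carbon, C6, is a methylene end with two hydrogens, double-bonded to N3. N3 carries one methyl group.

Two bonds form. C1-C6 forms, joining the hydrogen-bearing carbon of the diazo compound to the methylene end of the imine. N8-N3 forms, joining the end nitrogen of the diazo chain to the imine nitrogen. C1-N5 drops to a single bond. C6-N3 drops to a single bond. N5 and N8 are joined by a double bond as drawn on both sides of the arrow. Every atom of both molecules ends up in the one product.

The product is `COC(=O)[C@H:1]1[CH2:6][N:3](C)[N:8]=[N:5]1`, a five-membered ring of C1, N5, N8, N3 and C6 with three nitrogens in a row and no formal charges. C1 now bears the ester group, one hydrogen and two ring bonds, and is a stereocentre, drawn as a single hand. N3 bears its methyl group and two ring bonds.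

In this class two molecules meet at the saddle point; level, geometries and harmonic frequencies: B3LYP-D3(BJ)/def2-SVP, gas phase; both barriers count from the separated molecules. The energy that vibrations keep at absolute zero, the zero-point energy, differs between starting point and saddle point: that difference is added. This reaction's barrier: 18.2 kcal/mol in electronic energy, 19.8 kcal/mol with zero-point energy; the correction is +1.6 kcal/mol. Over 54 counted reactions of the class: a median of +1.7 kcal/mol, +1.2 kcal/mol to +2.1 kcal/mol for four in five. Among these reactions a correction of +1.7 kcal/mol brought the electronic barrier to the one with zero-point energy, within a margin of 0.5 kcal/mol, in at least four cases in five. 18.2 kcal/mol plus 1.7 kcal/mol makes 19.9 kcal/mol; computed: 19.8 kcal/mol; the gap, 0.1 kcal/mol, lies inside the margin.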